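Trust nothing yet. Start at the reactant end of the path, where every bond stands as drawn in `C[C:9]1(C)[CH2:4][N:7](c2ccc(F)cc2)[C:5]1=O`. The ring has four atoms. C9 carries two methyl groups, C4 is a methylene carbon, N7 carries the fluorophenyl group, and C5 is the carbonyl carbon. C9 is bonded to C4 and to C5; N7 is bonded to C4 and to C5. What does the drawing ask of these atoms? The step as drawn is `C[C:9]1(C)[CH2:4][N:7](c2ccc(F)cc2)[C:5]1=O>>C[C:9](C)=[CH2:4].O=[C:5]=[N:7]c1ccc(F)cc1`. As drawn, from left to right, this step is a [2+2] cycloreversion of a beta-lactam to an alkene and an isocyanate.

Check the drawing atom by atom. C9-C5 breaks. C4-N7 breaks. C9-C4 rises to a double bond and ends in `C=C(C)C`. N7-C5 rises to a double bond and ends in `O=[C:5]=[N:7]c1ccc(F)cc1`, where C5 stays bonded to its oxygen and N7 to its fluorophenyl group. The drawing names the atoms to watch and stays silent on energy and timing.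

Any number needs its meaning fixed at the outset: unless the sentence names something else, read every energy as electronic energy at B3LYP-D3(BJ)/def2-SVP in the gas phase and every barrier as measured from the minimum at the reactant end of the path. For the bonds, charges are IAO charges and bond orders are Wiberg bond orders in the IAO basis.

What do C9-C5 and C4-N7 measure at the opening of the stretch? At 2% of the stretch of the path in which the bonds change, the electronic energy at B3LYP-D3(BJ)/def2-SVP in the gas phase is 25.1 kcal/mol above the minimum at the reactant end of the path, with C9-C5 at 1.53 Å (bond order 0.90), C4-N7 at 1.71 Å (0.88).

Do C4-N7 and C9-C5 change together, or one after the other? Along the path C4-N7 changes before C9-C5. The path has a single stage.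

By which point has each bond made its change? C4-N7 has made half of its change by 49% of the stretch of the path in which the bonds change, and C9-C5 has made half of its change by 65% of that stretch.

Where does the transition state lie? 65% of that stretch lies before the transition state.

And how does a sceptic place it by bond order? The two breaking bonds have made 65% of their change in bond order at the transition state, on average: by that measure (under 40% early, over 60% late) it is late; where it lies on the way, in per cent of the stretch, is another measure.

Which of the two bonds has moved further at the transition state? At the transition state, C9-C5 is less advanced than C4-N7.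

What do C9-C5 and C4-N7 measure at that point? At 65% of the stretch of the path in which the bonds change, the electronic energy at B3LYP-D3(BJ)/def2-SVP in the gas phase is 57.5 kcal/mol above the minimum at the reactant end of the path, with C9-C5 at 1.90 Å (bond order 0.44), C4-N7 at 2.24 Å (0.21). At 65% of that stretch the path is not yet at its end: the energy there lies 44.4 kcal/mol above the minimum at the product end of the path. For the whole step the calculation gives a reaction energy of 13.1 kcal/mol at B3LYP-D3(BJ)/def2-SVP in the gas phase, in electronic energy, between the minima at the two ends of the path.

How high is the barrier that the ring of C9, C4, N7 and C5 has to pass? This path carries a barrier of 57.5 kcal/mol at B3LYP-D3(BJ)/def2-SVP in the gas phase, in electronic energy, above the minimum at the reactant end of the path. Beside it stands a barrier of 60.4 kcal/mol at ωB97M-V/def2-TZVP//B3LYP-D3(BJ)/def2-SVP in the gas phase, in electronic energy, above the minimum at the reactant end of the path.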